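`c1cccc2c1n([c:6]([C:9](=[O:2])[NH:5][c:1]1[c:7](c(cc(C(C)(C)C)c1)NS(C)(=O)=O)[O:3]C)[cH:4]2)C`

The part that moves is C9-N5, the bond joining the carbonyl carbon to the amide nitrogen in `c1cccc2c1n([c:6]([C:9](=[O:2])[NH:5][c:1]1[c:7](c(cc(C(C)(C)C)c1)NS(C)(=O)=O)[O:3]C)[cH:4]2)C`. The step is a turn around the bond from carbon to nitrogen in an N-aryl amide. Start at the carbonyl end: C9 holds O2 and C6, and C6 belongs to the five-membered ring of an indole whose ring nitrogen carries a methyl group. C6 also bonds to C4, its neighbouring carbon in that ring. At the other end, N5 holds H5 and C1, and C1 sits in a benzene ring. Beside C1 in that ring is C7, and C7-O3 leads to a methoxy group. The carbon on the far side of C7 carries a methanesulfonylamino group, and a tert-butyl group sits further round the ring. Behind both geometries and energies stands OrbMol v2 (a neural network potential). The drawing leaves a few things open. Which atom keeps O2 company on each side of the turn? Does H5 stay in touch with O3 once the bond has turned? Does C9-N5 stretch on the way over, and does N5 stay flat? Do the benzene ring and the indole sit still, or do they turn along with the bond? What does the trip cost, and do the two minima sit level?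

Now the shape, point by point. The side of O2 is held by C1 before the turn and by H5 after the turn. At the transition state the dihedral angle O2-C9-N5-H5 comes to 63°; it is about 175° before the turn and about 5° after the turn. Before the turn the dihedral angle O2-C9-N5-C1 is about -5°, at the saddle point -67°, after the turn about -155°. At the transition state C1 and H5 straddle the carbonyl plane and lean toward O2. At the transition state C9-N5 is 1.44 Å; it is 1.37 Å before the turn and 1.38 Å after the turn. The total of the bond angles around N5 is 360° before the turn, about 340° in the transition structure and 358° after the turn. The contact H5···O3 moves from 2.2 Å through 3.8 Å at the saddle to 3.5 Å. Then the neighbours. A turn about C1-N5 comes with the motion. The departure from flat about C1-N5 runs from about 15° before the turn to about 35° at the saddle point and to about 45° after the turn. The group joined through C9-C6 turns as well. At the saddle point the departure from flat about C9-C6 comes to about 5°; it is about 30° before the turn and about 30° after the turn. C9-C6 is 1.49 Å before the turn, 1.46 Å in the transition state and 1.48 Å after the turn.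

The potential stands in for ωB97M-V with def2-TZVPD. Now the energies, taken along this same path. Gas-phase electronic energy is meant, measured from the starting form, if nothing else is said. The turn takes a climb of 15.2 kcal/mol in electronic energy to the saddle point, and the same path carries a free energy barrier of 15.3 kcal/mol at 298 K (low modes after Grimme). One starting conformer lies behind the barrier. The second minimum sits 3.2 kcal/mol above the first in electronic energy. In free energy at 298 K, end minus start is 2.9 kcal/mol. The ledger also holds a return barrier of 12.0 kcal/mol in electronic energy. Just one of the two ways over the top was followed.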